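Two bonds have to be made in `Cl/[CH:9]=[CH:6]/[CH:2]=[CH2:5].NC(=O)[CH:7]=[CH2:8]>>NC(=O)[C@H:7]1[CH2:5][CH:2]=[CH:6][C@H:9](Cl)[CH2:8]1`: C5-C7 and C9-C8. The step drawn here, read from left to right, is a Diels-Alder reaction. On the left stands the diene `[CH2:5]=[CH:2]/[CH:6]=[CH:9]/Cl`, an open chain of four carbons in the sequence C9, C6, C2, C5, with double bonds at C9-C6 and C5-C2 linked through the single bond C2-C6. C9 carries a chlorine atom and one hydrogen, while C5 is a methylene end. Its partner `[CH2:8]=[CH:7]C(N)=O` is acrylamide, whose double bond C7-C8 has a carbamoyl group on C7 and a methylene end at C8. On the right stands a single molecule, the cyclohexene `NC(=O)[C@H:7]1[CH2:5][CH:2]=[CH:6][C@H:9](Cl)[CH2:8]1`, with the six-membered ring C7, C5, C2, C6, C9, C8. The new bond C5-C7 ties a methylene end of the diene to the carbamoyl-bearing carbon, and the new bond C9-C8 ties the chlorine-bearing carbon to the methylene end of acrylamide. No bond is drawn as lost outright: C5-C2, C6-C9 and C7-C8 each drops to a single bond, and C2-C6 rises to a double bond. C7 and C9 are drawn as stereocentres, each with one hydrogen, and C8 lies between them in the ring. By reaction energy is meant the difference between the separate, relaxed molecules of the two sides; one set of geometries, optimised at B3LYP-D3(BJ)/def2-SVP, serves both levels; the comparison is of electronic energies in the gas phase. This step's reaction energy is -47.1 kcal/mol at M06-2X/def2-TZVP and -49.2 kcal/mol at ωB97M-V/def2-TZVP; the shift is -2.1 kcal/mol. Over 4,069 counted steps of this class, the median shift is -2.7 kcal/mol and eight of ten fall between -4.1 kcal/mol and -1.8 kcal/mol; this step, one of those counted, lies inside that span. On a further step of the class, the class's rule gives its reaction energy at ωB97M-V/def2-TZVP as the one at M06-2X/def2-TZVP less 2.7 kcal/mol, give or take 1.4 kcal/mol, that span's farthest reach from its median; such a margin covers the move from one level to the other and says nothing of the error left at the second. For this step the rule yields -47.1 kcal/mol less 2.7 kcal/mol, that is -49.8 kcal/mol; at ωB97M-V/def2-TZVP the calculation gives -49.2 kcal/mol; 0.6 kcal/mol apart, inside the margin.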